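`C[C:5](=[O:7])[CH:9]=[C:4]=[O:3].Clc1ccc([C:8]#[CH:2])cc1>>C[c:5]1[o:7][cH:2][c:8](-c2ccc(Cl)cc2)[c:4](=[O:3])[cH:9]1`

`C[C:5](=[O:7])[CH:9]=[C:4]=[O:3].FC(F)(F)[C:8]#[CH:2]>>C[c:5]1[o:7][cH:2][c:8](C(F)(F)F)[c:4](=[O:3])[cH:9]1`

One class holds both reactions shown: taken from left to right as drawn, either one is a [4+2] cycloaddition of an alpha-oxoketene with an alkyne to a 4H-pyran-4-one.

Same in both: the alpha-oxoketene on the left-hand side, with a methyl group on C5, C5 double-bonded to O7 and single-bonded to C9, C9 double-bonded to C4, and C4 double-bonded to O3. Its partner on the left-hand side is an alkyne with the triple bond C2-C8 and a hydrogen on C2. The right-hand side of each reaction holds one molecule: a six-membered ring of O7, C2, C8, C4, C9 and C5, with O3 as the carbonyl oxygen on C4.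

Two bonds form, the same ones in the 4-chlorophenyl member and the trifluoromethyl member: O7-C2 and C4-C8. No bond is gone outright. C5-C9 rises to a double bond. O7-C5 drops to a single bond, and C9-C4 drops to a single bond. C2-C8 is triple on the left-hand side and double on the right-hand side.

The group that differs is the one on C8: a 4-chlorophenyl ring in the 4-chlorophenyl member, a trifluoromethyl group in the trifluoromethyl member. On the left-hand side it sits on the alkyne carbon C8, across the triple bond from C2. On the right-hand side it sits on the same atom, now a ring carbon between C2 and C4. In both members, then, the group stands directly on an atom whose bonds change, at one end of the new bond C4-C8.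

Reactants and products keep the structures optimised at B3LYP-D3(BJ)/def2-SVP, at whichever level their energy is computed; only the level changes; the reaction energies stay electronic and in the gas phase; lower means further towards the negative; at 1.0 kcal/mol or less apart, two reaction energies are too close to call; right-hand side less left-hand side, taken between the separate, relaxed molecules of the two sides: that is either member's reaction energy.

At M06-2X/def2-TZVP the 4-chlorophenyl member shows a reaction energy of -55.5 kcal/mol, the trifluoromethyl member one of -62.4 kcal/mol: the trifluoromethyl member is lower in reaction energy by 6.9 kcal/mol.

At ωB97M-V/def2-TZVP, -55.5 kcal/mol is computed as the reaction energy of the 4-chlorophenyl member, -61.8 kcal/mol as that of the trifluoromethyl member; the difference comes to 6.3 kcal/mol, and the lower value belongs to the trifluoromethyl member.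

On paper, the trifluoromethyl member's reaction forwards and the 4-chlorophenyl member's backwards add up to an exchange, whose energy is the trifluoromethyl member's reaction energy less the 4-chlorophenyl member's.

The 4-chlorophenyl member's reaction energy shifts by 0.0 kcal/mol between M06-2X/def2-TZVP and ωB97M-V/def2-TZVP; the trifluoromethyl member's shifts by +0.6 kcal/mol; the difference was -6.9 kcal/mol and becomes -6.3 kcal/mol: a change of 0.6 kcal/mol.

From 231 reactions of this class 335 pairs were formed and counted: a pair's difference changes by a median of 0.3 kcal/mol, against 0.5 kcal/mol for a reaction energy alone, both as sizes; in eight pairs out of ten the change is 0.6 kcal/mol or less; ranking is possible at M06-2X/def2-TZVP for 215 pairs: at ωB97M-V/def2-TZVP the ranking comes out the same in 203, opposite in none, too close to call in 12; the pairs counted for the class include this pair.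

Given a further pair from this class, take the difference at ωB97M-V/def2-TZVP to be its value at M06-2X/def2-TZVP: within 0.6 kcal/mol of that value eight times out of ten; the ranking is kept in 203 of 215 ranked pairs; one reaction energy alone shifts by 0.5 kcal/mol in the median, more than the 0.3 kcal/mol of a difference but short of double; the counts compare one setting with the other and give no verdict on either level.

Carried over unchanged, this pair's difference would be off by 0.6 kcal/mol, within the 0.6 kcal/mol allowed; and the trifluoromethyl member keeps the lower reaction energy from M06-2X/def2-TZVP to ωB97M-V/def2-TZVP.

How often such an estimate holds was counted on some computed cases of the class; for further cases it may hold less often.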